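`C[c:5]1[cH:1][cH:7]oc(=O)[cH:6]1.FC(F)(F)[C:8]#[CH:4]>>C[C:5]1=[CH:1][C@@H:7]2OC(=O)[C@H:6]1[CH:4]=[C:8]2C(F)(F)F`

`O=c1o[cH:7][cH:1][c:5](C(F)(F)F)[cH:6]1.FC(F)(F)[C:8]#[CH:4]>>O=C1O[C@H:7]2[CH:1]=[C:5](C(F)(F)F)[C@@H:6]1[CH:4]=[C:8]2C(F)(F)F`

As drawn, from left to right, either reaction is a Diels-Alder reaction of a 2-pyrone with an alkyne.

The single change between the two structures is the group on C5: the methyl member carries a methyl group there, the trifluoromethyl member a trifluoromethyl group. Each pyrone is a six-membered lactone ring, with one ring oxygen and a ring carbonyl carbon. The other four ring atoms, C6, C5, C1 and C7, make up the diene, drawn with double bonds at C6-C5 and C1-C7. C7 is the carbon bonded to the ring oxygen, and C6 is the carbon bonded to the carbonyl carbon. The partner is the same terminal alkyne in both members: C4 carries a hydrogen, and C8 carries a trifluoromethyl group.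

Two bonds form, C6-C4 and C7-C8, and neither drawing shows a bond breaking. C6-C5 and C1-C7 each drop to a single bond, C5-C1 rises to a double bond, and C4-C8, a triple bond in the alkyne, is a double bond in the product. The changed group sits on C5, next to C6, an atom that gains a bond, and two bonds away from C7, the other such atom in the pyrone.

In each product, C6 and C7 are the bridgeheads, linked through the lactone oxygen and carbonyl carbon, through C5 and C1, and through C4 and C8. The methyl member's product carries one methyl and one trifluoromethyl group; the trifluoromethyl member's product carries two trifluoromethyl groups.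

Both members' barriers are counted from the separated molecules; the geometries come from B3LYP-D3(BJ)/def2-SVP for both levels; gaps of 1.0 kcal/mol or less are left uncalled; the numbers compared are electronic energies in the gas phase. The methyl member's barrier stands at 15.3 kcal/mol and the trifluoromethyl member's at 14.2 kcal/mol at B3LYP-D3(BJ)/def2-SVP; between the two lies a gap of 1.1 kcal/mol, the trifluoromethyl member being the lower. At B3LYP-D3(BJ)/def2-TZVP one finds a barrier of 19.0 kcal/mol for the methyl member and of 18.2 kcal/mol for the trifluoromethyl member; at 0.8 kcal/mol apart the two are too close to call. Between B3LYP-D3(BJ)/def2-SVP and B3LYP-D3(BJ)/def2-TZVP the two barriers move by +3.7 kcal/mol (the methyl member) and +4.0 kcal/mol (the trifluoromethyl member); with its sign, as the trifluoromethyl member's barrier less the methyl member's, the gap reads -1.1 kcal/mol and then -0.8 kcal/mol: a move of 0.3 kcal/mol. Over 533 counted pairs, made of 315 reactions of this class, by size, the median move is 3.7 kcal/mol for a barrier and 0.5 kcal/mol for a gap, and eight gaps of ten move by 1.0 kcal/mol or less; the order that is called at B3LYP-D3(BJ)/def2-SVP, in 344 pairs, stands at B3LYP-D3(BJ)/def2-TZVP in 296, is turned round in none and is too close to call in 48; the count holds this pair too. If a further pair of this class is in question, the estimate of the gap at B3LYP-D3(BJ)/def2-TZVP is the gap at B3LYP-D3(BJ)/def2-SVP, to within 1.0 kcal/mol in eight cases of ten; the barriers themselves move at least twice as far: 3.7 kcal/mol in the median against 0.5 kcal/mol; these numbers leave aside how near either level comes to the truth. For this pair the gap's move is 0.3 kcal/mol: within the 1.0 kcal/mol of eight in ten; the pair's order, called at B3LYP-D3(BJ)/def2-SVP, comes too close to call at B3LYP-D3(BJ)/def2-TZVP.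

How often such an estimate holds was counted on some computed cases of the class; for further cases it may hold less often.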